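Start with the groups on the reacting atoms. In `C1CC1[C:3]#[N+:8][O-:9]` the carbon C3 carries a cyclopropyl ring and is drawn with a triple bond to N8, which bears a formal positive charge; O9 sits at the end with the formal negative charge. In `CN(C)/[CH:7]=[CH:5]/C#N` the two alkene carbons are dressed differently: C7 holds the dimethylamino group and C5 holds the cyano group, the two arranged trans across the double bond.

The product `CN(C)[C@@H:7]1[C:3](C2CC2)=[N:8][O:9][C@H:5]1C#N` tells which end meets which. C3-C7 forms and O9-C5 forms. That places the amino-bearing carbon next to the cyclopropyl-bearing carbon, and the cyano-bearing carbon on oxygen. C3-N8 drops to a double bond, and C7-C5 drops to a single bond. At the saddle point the reacting atoms C3, N8, O9, C5 and C7 form a ring of five atoms.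

What does it cost to bring the two molecules to that saddle point, and what does each method in the study say about the cost? A word on conventions is needed here: the level is B3LYP-D3(BJ)/def2-SVP in the gas phase and the energies are given in electronic energy, unless something else is named; a barrier is counted from the separated molecules.

For the climb at the geometry's own level, the calculation finds a barrier of 16.9 kcal/mol in electronic energy above the separated molecules at B3LYP-D3(BJ)/def2-SVP in the gas phase. The product side comes with a reaction energy of -25.9 kcal/mol in electronic energy between the separate, relaxed molecules of the two sides at B3LYP-D3(BJ)/def2-SVP in the gas phase.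

What part does the dispersion correction play in that number? Stripping the correction out leaves a barrier of 26.0 kcal/mol in electronic energy above the separated molecules at B3LYP/def2-SVP//B3LYP-D3(BJ)/def2-SVP in the gas phase. Put the other way round, at B3LYP-D3(BJ)/def2-SVP, in electronic energy, the D3(BJ) dispersion term lowers the barrier, counted from the separated molecules, by 9.1 kcal/mol. The reaction energy was treated in the same way, and the result is a reaction energy of -17.4 kcal/mol in electronic energy between the separate, relaxed molecules of the two sides at B3LYP/def2-SVP//B3LYP-D3(BJ)/def2-SVP in the gas phase.

What does the third method give for the same step? For the climb it returns a barrier of 25.8 kcal/mol in electronic energy above the separated molecules at M06-2X/def2-TZVP//B3LYP-D3(BJ)/def2-SVP in the gas phase. Across the whole step it has a reaction energy of -29.6 kcal/mol in electronic energy between the separate, relaxed molecules of the two sides at M06-2X/def2-TZVP//B3LYP-D3(BJ)/def2-SVP in the gas phase. Set against the starting level, going from B3LYP-D3(BJ)/def2-SVP to M06-2X/def2-TZVP//B3LYP-D3(BJ)/def2-SVP, in electronic energy in the gas phase, raises the barrier, counted from the separated molecules, by 8.9 kcal/mol. Outside that comparison, ωB97M-V/def2-TZVP, which benchmarks usually find more accurate, gives this step a barrier of 21.6 kcal/mol and a reaction energy of -35.1 kcal/mol on the same geometries.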